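Read off the drawing, `[N-:4]=[N+:5]=[O:3].O=C(OCc1ccccc1)[CH:2]=[CH2:7]>>O=C(OCc1ccccc1)[C@@H:2]1[O:3][N:5]=[N:4][CH2:7]1` places a benzyl ester group on C2, the alkene carbon that also bears one hydrogen, while C7, the other end of the double bond, is an unsubstituted methylene end. The step drawn here, read from left to right, is a 1,3-dipolar cycloaddition of nitrous oxide to an alkene. Nitrous oxide is a chain of three atoms, with N5 in the middle, double-bonded to O3 on one side and to N4 on the other; as drawn, N5 bears a formal positive charge and N4 a formal negative charge. Benzyl acrylate is the alkene: the carbonyl carbon of the ester is attached to C2, and the ester oxygen carries a methylene group attached to a phenyl ring. The right side is one molecule with no formal charges, a five-membered ring of O3, N5, N4, C7 and C2, in which a double bond joins N5 and N4. Two bonds form: O3-C2 joins the oxygen end of nitrous oxide to the ester-bearing carbon, and N4-C7 joins the terminal nitrogen to the methylene carbon. O3-N5 drops to a single bond, and C2-C7 drops to a single bond; the atoms of each pair remain bonded. In the product, C2 carries the ester group, one hydrogen, O3 and C7, four different substituents, and the drawing fixes one configuration at that centre.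

All energies are electronic energies in the gas phase; a reaction energy is the difference between the separate, relaxed molecules of the two sides; the geometries come from B3LYP-D3(BJ)/def2-SVP and stay the same at both levels. The reaction energy of this step is 0.3 kcal/mol at B3LYP/def2-SVP, -4.2 kcal/mol at B3LYP-D3(BJ)/def2-SVP, a shift of -4.5 kcal/mol; so the reaction energy changes sign with the level. Over 152 counted steps of this class, the same change of level shifts the reaction energy by -5.1 kcal/mol in the median, by -6.3 kcal/mol to -3.9 kcal/mol in eight of ten; this step is among those counted and lies inside that span. For a further step of this class, the class's rule gives its reaction energy at B3LYP-D3(BJ)/def2-SVP as the one at B3LYP/def2-SVP less 5.1 kcal/mol, give or take 1.2 kcal/mol, as far as that span reaches from the median; the margin is on the shift between the two levels alone, not on how accurate either level is. Applied to this step, the rule turns 0.3 kcal/mol into -4.8 kcal/mol (less 5.1 kcal/mol), against -4.2 kcal/mol at B3LYP-D3(BJ)/def2-SVP, a gap of 0.6 kcal/mol, inside the margin.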